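The structures of `[CH3:2][C:8](C)([O:3][C:4](N1c2c(c3c(s2)CCCC3)C(=O)N[C@@]21C(N(c1ccccc21)C)=O)=[O:5])C>>C1(N(c2ccccc2[C@]12N(c1sc3c(CCCC3)c1C(=O)N2)[C:4](=[O:3])[OH:5])C)=O.C[C:8](C)=[CH2:2]` place the reacting atoms in one group on a ring nitrogen. That nitrogen is bonded to a carbon of a thiophene ring, to a spiro carbon and to the carbonyl carbon C4. C4 carries the carbonyl oxygen O5 and the oxygen O3, and O3 is bonded to the quaternary carbon C8. C8 bears two methyl groups and a third methyl carbon, C2, and H2 is one of the hydrogens on C2. Read left to right, the step is a loss of isobutene from a tert-butyl carbamate. As drawn, O5-H2 forms, O3-C8 breaks and C2-H2 breaks. C4-O5 turns into a single bond, C4-O3 turns into a double bond and C8-C2 becomes a double bond. The two products are the acid, with the former H2 on O5, and isobutene.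

From the structures one would expect O3-C8 to be greatly stretched at the saddle point. The forecaster reasoned that C8 should carry much carbocation character, with the charge of the carbamate fragment shared between O3 and O5. The hydrogen should be in mid-transfer, with C2-H2 lengthened moderately. The forecaster argued that a strongly basic oxygen would meet a strongly acidified methyl group next to the cationic centre. The forecaster thought that the three alkyl substituents on C8 would stabilise this ion-pair-like arrangement. The forecaster judged that the surroundings of the nitrogen should make the carbamate a somewhat better leaving group and should modestly lower the barrier. The forecaster concluded that nothing would stabilise the charge separation in the gas phase, which would work against that lowering.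

For the two bonds that break, the calculation gives O3-C8 at 1.47 Å at the reactant end of the path and a C2-H2 distance of 1.09 Å at the path's reactant end. The forming and breaking bonds come to 1.43 Å for O5-H2 and 2.28 Å for O3-C8 and 1.24 Å for C2-H2 at the saddle point. The forecast of 2.40 Å for O3-C8 was 0.12 Å too long. On the carbon-hydrogen side, the forecast of 1.28 Å for C2-H2 proved 0.04 Å too long.

How far has each bond changed at this geometry? The Wiberg bond orders stem from GFN2-xTB. The forming and breaking bonds show an O5-H2 bond order of 0.26 in the transition state, an O3-C8 bond order of 0.14 and a C2-H2 bond order of 0.55. The three bonds whose drawn order changes show a C4-O5 bond order of 1.37, a C4-O3 bond order of 1.45 and a C8-C2 bond order of 1.37.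

What remains is the energy. The origin of the structures and energies is a neural network potential, OrbMol v2. The potential was built to copy ωB97M-V/def2-TZVPD. A small network taught on like steps at the potential's target DFT level adjusted the electronic energies and left the geometries unchanged. Barriers count from the reactant-side minimum, as gas-phase electronic energy. The step comes out with a barrier of 39.2 kcal/mol. The blind forecast of 37.0 kcal/mol for the barrier proved 2.2 kcal/mol too low. For the products of the step, the computation yields a 13.3 kcal/mol reaction energy from the first minimum to the last, where the products remain together as one complex. The barrier belongs to one starting conformer. The electronic energies include no zero-point energy, and a hydrogen moves in this step.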